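What sits on the reacting atoms in `CCC[C:8](=[O:2])/[CH:1]=[CH:4]\[O:9][SiH3:5]>>CCC/[C:8]([O:2][SiH3:5])=[CH:1]/[CH:4]=[O:9]`? The silyl group Si5, with three hydrogens on silicon, sits on O9, and O9 is bonded to C4, which carries one hydrogen. O2 is the carbonyl oxygen of a ketone at C8, and C8 also bears a propyl chain and C1. C1 carries one hydrogen and is joined to C4 by a double bond, with C8 and O9 cis across it.

As drawn, from left to right, this step is a 1,5-shift of a silyl group between the two oxygens of a silyl enol ether of a 1,3-dicarbonyl compound.

Which bonds change? O2-Si5 forms and O9-Si5 breaks: Si5 passes from O9 to O2. C8-C1 rises to a double bond, and C1-C4 drops to a single bond. C4-O9 rises to a double bond, and O2-C8 drops to a single bond.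

What does the product look like? In `CCC/[C:8](=[CH:1]/[CH:4]=[O:9])[O:2][SiH3:5]`, C4 is an aldehyde carbon bearing one hydrogen, and O2 and C4 stand cis across the C8-C1 double bond.

A solvent model enters by single points alone, on the geometries optimised in the gas phase; one level serves throughout, B3LYP-D3(BJ)/def2-SVP, and the energies are electronic; as its zero a barrier has the reactant at its lowest located minimum.

For this step the calculation gives a barrier of 4.3 kcal/mol in a conductor-like polarizable continuum model of acetonitrile and of 4.0 kcal/mol in the SMD (solvation model based on density) continuum model of acetonitrile, and the shift is -0.3 kcal/mol.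

With 171 steps of this class counted, eight of ten shifts lie from -0.3 kcal/mol to -0.2 kcal/mol, around a median of -0.2 kcal/mol; this step, itself counted, lies at the lower edge of that span.

Should a further step of the class come up, take 0.2 kcal/mol off its barrier in the conductor-like model of acetonitrile to estimate the one in the SMD model of acetonitrile, the margin being 0.1 kcal/mol, the span's greatest distance from the median; the margin is on the shift alone, not on how true either model is.

Worked through for this step, 4.3 kcal/mol less 0.2 kcal/mol equals 4.1 kcal/mol, and the calculation in the SMD model of acetonitrile has 4.0 kcal/mol; the gap, 0.1 kcal/mol, lies inside the margin; the barrier in the conductor-like model of acetonitrile, left as it is, lies 0.3 kcal/mol from the value computed in the SMD model of acetonitrile.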